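Four atoms form the ring in which the bonds change at the saddle point of this step: `O=[CH:6][CH2:1][CH2:3]C1CC1>>C1CC1[CH:3]=[CH2:1].O=[CH2:6]`. Those four atoms are C6, C1, C3 and H3. Look at the starting aldehyde, `O=[CH:6][CH2:1][CH2:3]C1CC1`. The aldehyde carbon C6 is joined to C1, C1 is joined to C3, and C3 carries the cyclopropyl group. On the other side of the arrow stand the alkene `[CH2:1]=[CH:3]C1CC1` and formaldehyde `[CH2:6]=O`. The cyclopropyl group comes through untouched. The hydrogen H3 leaves C3 and lands on C6, so C6-H3 forms and C3-H3 breaks. In the same step C6-C1 breaks and C1-C3 rises to a double bond. Counted on the drawing, one bond forms and two bonds break, and the aldehyde has been cut into an alkene and a one-carbon fragment.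

Anyone planning around a step like this wants a figure for the barrier, and such a figure always belongs to a level. How high is the barrier here? How far does the figure differ from one level to another? And what does the reaction energy come to at each level? The saddle point and the minima on both sides were optimised at B3LYP-D3(BJ)/def2-SVP in gas phase. Every other level here is a single point on those structures. Energies are given in electronic energy at B3LYP-D3(BJ)/def2-SVP in the gas phase, unless something else is named, and a barrier is counted from the minimum at the reactant end of the path.

Begin with the level of the geometry, where the step has a barrier in electronic energy above the minimum at the reactant end of the path at B3LYP-D3(BJ)/def2-SVP in the gas phase that comes to 73.9 kcal/mol. The first single point on those structures supplies a barrier in electronic energy above the minimum at the reactant end of the path at B3LYP/def2-SVP//B3LYP-D3(BJ)/def2-SVP in the gas phase that comes to 73.4 kcal/mol. Next comes a barrier in electronic energy above the minimum at the reactant end of the path at M06-2X/def2-TZVP//B3LYP-D3(BJ)/def2-SVP in the gas phase that comes to 75.6 kcal/mol. The remaining single point yields a barrier in electronic energy above the minimum at the reactant end of the path at ωB97M-V/def2-TZVP//B3LYP-D3(BJ)/def2-SVP in the gas phase that comes to 76.5 kcal/mol.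

Now the two ends of the path, taken in the same order. The optimised structures carry a 28.5 kcal/mol reaction energy in electronic energy between the minima at the two ends of the path at B3LYP-D3(BJ)/def2-SVP in the gas phase. The first single point supplies a 27.3 kcal/mol reaction energy in electronic energy between the minima at the two ends of the path at B3LYP/def2-SVP//B3LYP-D3(BJ)/def2-SVP in the gas phase. Next comes a 27.9 kcal/mol reaction energy in electronic energy between the minima at the two ends of the path at M06-2X/def2-TZVP//B3LYP-D3(BJ)/def2-SVP in the gas phase. The remaining single point yields a 28.6 kcal/mol reaction energy in electronic energy between the minima at the two ends of the path at ωB97M-V/def2-TZVP//B3LYP-D3(BJ)/def2-SVP in the gas phase.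

What separates each single-point barrier from the barrier at the level of the geometry? Taking the levels in the order used so far, going from B3LYP-D3(BJ)/def2-SVP to B3LYP/def2-SVP//B3LYP-D3(BJ)/def2-SVP, in electronic energy in the gas phase, moves the barrier, counted from the minimum at the reactant end of the path, by 0.4 kcal/mol, which counts as about the same. For the second single point, going from B3LYP-D3(BJ)/def2-SVP to M06-2X/def2-TZVP//B3LYP-D3(BJ)/def2-SVP, in electronic energy in the gas phase, raises the barrier, counted from the minimum at the reactant end of the path, by 1.7 kcal/mol. And for the third, going from B3LYP-D3(BJ)/def2-SVP to ωB97M-V/def2-TZVP//B3LYP-D3(BJ)/def2-SVP, in electronic energy in the gas phase, raises the barrier, counted from the minimum at the reactant end of the path, by 2.6 kcal/mol.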